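`Fc1ccc([C:8]2(c3ccc(F)cc3)[N:4]=[N:3][CH2:1][S:5]2)cc1`

With C1-N3 and N4-C8 as the two bonds to be broken, and with no pair of atoms bonded on the product side that is unbonded on the reactant side, what are the molecules on both sides of `Fc1ccc([C:8]2(c3ccc(F)cc3)[N:4]=[N:3][CH2:1][S:5]2)cc1>>Fc1ccc([C-:8](c2ccc(F)cc2)[S+:5]=[CH2:1])cc1.[N:4]#[N:3]`, and what does the calculation give for the step? The step drawn here, read from left to right, is a loss of dinitrogen from a 2,5-dihydro-1,3,4-thiadiazole to a reactive thiocarbonyl ylide, which goes on to a thiirane in the Barton-Kellogg olefination.

The reactant is a five-membered ring of two carbons, two nitrogens and one sulfur, and no atom in it bears a formal charge. C1 is a methylene carbon with two hydrogens, bonded to N3 and to S5. N3 and N4 are joined by a double bond and carry no hydrogen. C8 also has no hydrogen: it bears two para-fluorophenyl groups, and its bond to N4 is one of the two that break. Breaking C1-N3 and N4-C8 takes N3 and N4 out of the ring as one unit. That unit is dinitrogen, a neutral molecule of two atoms, and in it N3-N4 rises to a triple bond. The other product is the ylide, an open chain in which C1, S5 and C8 stand in a row. C1-S5 rises to a double bond, and C1 is now a methylene end. S5 carries a formal positive charge and C8 a formal negative charge. Both formal charges stand in this one molecule, which is neutral overall.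

A reaction energy here is the product side's energy less the reactant side's, taken between the separate, relaxed molecules of the two sides; energies, geometries and harmonic frequencies alike come from B3LYP-D3(BJ)/def2-SVP, gas phase; in this class one molecule becomes two. The correction of this step is -4.6 kcal/mol: its reaction energy is 3.5 kcal/mol in electronic energy and -1.1 kcal/mol with zero-point energy. Splitting one molecule into two turns some vibrations into free motion; each vibration holds zero-point energy even at absolute zero, and the product side carries less of that energy. For the 8,144 computed steps of whatever class in which one molecule becomes two, the largest with 24 non-hydrogen atoms, the median of the corrections is -3.8 kcal/mol and four in five fall between -5.0 kcal/mol and -2.4 kcal/mol; without a class to go by, the estimate is the electronic reaction energy less 3.8 kcal/mol, give or take 1.4 kcal/mol. Set apart as this class, 31 counted steps show a median correction of -4.5 kcal/mol, with -5.0 kcal/mol to -4.2 kcal/mol for four in five; this step lies inside that range. With the class known, take 4.5 kcal/mol off a further step's electronic reaction energy to get the one with zero-point energy, with a margin of 0.5 kcal/mol (how far that range reaches from its median); a margin here is on the correction alone, not on the reaction energy's own accuracy. The coarser rule, worked on this step, gives -0.3 kcal/mol where the calculation has -1.1 kcal/mol: 0.8 kcal/mol apart, inside the coarser rule's margin of 1.4 kcal/mol. The class's rule yields 3.5 kcal/mol less 4.5 kcal/mol, that is -1.0 kcal/mol, and leaves 0.1 kcal/mol to the computed -1.1 kcal/mol: inside the class's margin of 0.5 kcal/mol; of the two the class's rule lands nearer. B3LYP-D3(BJ)/def2-SVP puts this step's electronic reaction energy too high: on the same geometries ωB97M-V/def2-TZVP gives +0.9 kcal/mol.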